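`c1cc(-c2ccoc2)[c:5]([N:1]=[N+:8]=[N-:9])[n:2]c1>>c1cc(-c2ccoc2)[c:5]2[n:1][n:8][n:9][n:2]2c1`

`CCc1ccc[n:2][c:5]1[N:1]=[N+:8]=[N-:9]>>CCc1ccc[n:2]2[c:5]1[n:1][n:8][n:9]2`

The two reactions drawn here belong to one class: read from left to right, each is an azide-tetrazole ring closure.

In the 3-furyl member and the ethyl member alike, the core is a pyridine ring with an azide group on C5, the ring carbon beside the ring nitrogen N2. The azide is a chain of three nitrogens, N1, N8 and N9, joined to the ring through N1, with N9 as its outer end. In both reactions one new bond forms, N2-N9, and the drawing shows no bond breaking. C5-N1 gains double-bond character. N8-N9, drawn double in the azide, ends up as a bond of the new ring. The five atoms C5, N1, N8, N9 and N2 make up that ring, a tetrazole, and it shares C5 and N2 with the six-membered ring. The one change between the two molecules is the group on the ring carbon next to C5, on the side away from N2. In the 3-furyl member that group is a furan ring, attached through a carbon that is not bonded to the ring oxygen. In the ethyl member it is a two-carbon chain. This group stands on an atom that gains no bond and loses none. Each product is a fused two-ring compound, a tetrazole on a six-membered ring, with the group still on the carbon next to C5.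

The two barriers have one kind of zero: the reactant at its lowest located minimum; a gap is called only where it is larger than 1.0 kcal/mol; the level B3LYP-D3(BJ)/def2-SVP and the gas phase hold for every barrier here; the geometries come from B3LYP-D3(BJ)/def2-SVP for both kinds of energy, the harmonic frequencies from the same level; a free energy here means 298.15 K and an ideal gas at 1 atm for every molecule.

The 3-furyl member comes to a barrier of 18.4 kcal/mol in electronic energy, the ethyl member to one of 19.5 kcal/mol, a gap of 1.1 kcal/mol with the 3-furyl member as the lower.

In free energy one finds a barrier of 19.1 kcal/mol for the 3-furyl member and of 19.8 kcal/mol for the ethyl member, a gap of 0.7 kcal/mol: too close to call.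

Between electronic energy and free energy the two barriers move by +0.7 kcal/mol (the 3-furyl member) and +0.3 kcal/mol (the ethyl member); with its sign, as the ethyl member's barrier less the 3-furyl member's, the gap reads +1.1 kcal/mol and then +0.7 kcal/mol: a move of 0.4 kcal/mol.

With 424 pairs of 368 reactions of this class counted, a gap moves by 0.1 kcal/mol in the median where a barrier moves by 0.3 kcal/mol (sizes alone), and by 0.3 kcal/mol or less in eight pairs of ten; counted over the 82 pairs whose gap is called in electronic energy: the same order in free energy in 79, the other order in none, too close to call in 3; this pair is among those counted.

Turning to a further pair of the class, take the gap in electronic energy as the estimate of the gap in free energy, usually to within 0.3 kcal/mol; a barrier by itself moves by 0.3 kcal/mol in the median, at least twice as far as a gap (0.1 kcal/mol); how true the harmonic treatment is lies outside these numbers.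

The gap of this pair moves by 0.4 kcal/mol, which lies beyond the 0.3 kcal/mol of eight in ten; the order of the two is called in electronic energy and too close to call in free energy.

How often such an estimate holds was counted on some computed cases of the class; for further cases it may hold less often.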